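`O=C=[N:2][N+:1]#[C-:7]`

Three atoms make up the ring in which the bonds change at the saddle point: N2, N1 and C7. The step is `O=C=[N:2][N+:1]#[C-:7]>>O=C=[N:2][C:7]#[N:1]`, and the reactant `[C-:7]#[N+:1][N:2]=C=O` carries on N2 a two-atom end group that is attached through its nitrogen, N1, with a formal positive charge on N1 and a formal negative charge on the terminal carbon C7.

What has to happen to reach `[N:1]#[C:7][N:2]=C=O`? The same two atoms are held through the other end. N2-C7 forms and N2-N1 breaks, while N1 and C7 stay joined to each other throughout. The carbonyl part on the other side of N2 is drawn the same in reactant and product.

Where do the structures come from? The saddle point and the minima on both sides of it were optimised at B3LYP-D3(BJ)/def2-SVP in the gas phase. The other two levels are single points on those structures.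

How high is the climb, and how does the number depend on the level named with it? A convention is needed before any energy is told: barriers are counted from the minimum at the reactant end of the path; unless something else is named they are given in electronic energy, in the gas phase, at B3LYP-D3(BJ)/def2-SVP.

Taking the geometry's own level at the start, then the same level without its dispersion term, then the third level, the barrier in electronic energy above the minimum at the reactant end of the path in the gas phase, always with the saddle point and the minima on both sides as optimised at B3LYP-D3(BJ)/def2-SVP, comes to 38.9 kcal/mol at B3LYP-D3(BJ)/def2-SVP, 38.8 kcal/mol at B3LYP/def2-SVP and 31.8 kcal/mol at ωB97M-V/def2-TZVP.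

What does the step give back once the migrating group is bound through carbon? The geometry's own level yields a reaction energy in electronic energy between the minima at the two ends of the path at B3LYP-D3(BJ)/def2-SVP in the gas phase that comes to -49.3 kcal/mol. Leaving the dispersion term out yields a reaction energy in electronic energy between the minima at the two ends of the path at B3LYP/def2-SVP//B3LYP-D3(BJ)/def2-SVP in the gas phase that comes to -49.6 kcal/mol. The third level yields a reaction energy in electronic energy between the minima at the two ends of the path at ωB97M-V/def2-TZVP//B3LYP-D3(BJ)/def2-SVP in the gas phase that comes to -48.3 kcal/mol.

What is the share of the dispersion term in the barrier? Here at B3LYP-D3(BJ)/def2-SVP, in electronic energy, the D3(BJ) dispersion term moves the barrier, counted from the minimum at the reactant end of the path, by 0.1 kcal/mol, which counts as about the same.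

And what is the shift for the third level against the level of the geometry? For this saddle point, going from B3LYP-D3(BJ)/def2-SVP to ωB97M-V/def2-TZVP//B3LYP-D3(BJ)/def2-SVP, in electronic energy in the gas phase, lowers the barrier, counted from the minimum at the reactant end of the path, by 7.2 kcal/mol.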